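In `C[C@@:4]1(C2CCCC2)[CH2:5][CH:9]=[N:2]1` the ring atom C4 carries a methyl group and a cyclopentyl group; in `CC(=O)O[C@:4]1(C)[CH2:5][CH:9]=[N:2]1` the same atom carries a methyl group and an acetoxy group. Each molecule is a four-membered ring that holds one nitrogen atom. The remaining ring atoms are alike in both: C5 is a methylene carbon, and C9 bears one hydrogen and is doubly bonded to N2. The cyclopentyl group is a saturated five-membered carbon ring, joined through one of its carbons; the acetoxy group is joined through an oxygen atom that also bears a carbonyl carbon.

The ring opening of the cyclopentyl member is drawn as `C[C@@:4]1(C2CCCC2)[CH2:5][CH:9]=[N:2]1>>C/[C:4](C1CCCC1)=[N:2]\[CH:9]=[CH2:5]`. C5-C4 breaks, C5-C9 rises to a double bond, N2-C4 rises to a double bond, and C9-N2 drops to a single bond. The acetoxy member opens by the same bond changes to `[CH2:5]=[CH:9]/[N:2]=[C:4](\C)OC(C)=O`. The group that varies therefore stands directly on C4, an atom that loses a bond. Two questions are open. How high is the barrier in each member? And what does the transition state look like at the bond that breaks on this atom?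

What follows is electronic energy at ωB97M-V/def2-TZVP on geometries from B3LYP-D3(BJ)/def2-SVP in the gas phase, with each barrier counted from the reactant at its lowest located minimum, wherever nothing else is named. Going from the acetoxy member to the cyclopentyl member raises the barrier in electronic energy above the reactant at its lowest located minimum at ωB97M-V/def2-TZVP//B3LYP-D3(BJ)/def2-SVP in the gas phase by 4.5 kcal/mol, from 33.3 kcal/mol to 37.8 kcal/mol.

C5-C4 is the bond drawn as breaking, and it ends at the atom that bears the varied group, so the transition states are examined there. In the optimised structures, C5-C4 at the transition state of the acetoxy member, 2.13 Å, is shorter than that bond at the transition state of the cyclopentyl member, 2.17 Å. How far has this bond come in its order? Bond orders are Wiberg bond orders in the IAO basis, at B3LYP-D3(BJ)/def2-SVP. The share of its change in bond order that C5-C4 has made at the transition state of the acetoxy member, 50%, and that at the transition state of the cyclopentyl member, 49%, are about the same. For the place of the saddle point along the path, the transition state is central in both members.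

Where does each step end? Both members arrive at an open chain in which N2 links C4 and C9. For these end points, the reaction energy in electronic energy between the reactant and the product, each at its lowest located minimum at ωB97M-V/def2-TZVP//B3LYP-D3(BJ)/def2-SVP in the gas phase for the acetoxy member, -4.7 kcal/mol, and that for the cyclopentyl member, -3.8 kcal/mol, are about the same. One further view of the two barriers comes from the method that supplied the geometries: the barrier in electronic energy above the reactant at its lowest located minimum at B3LYP-D3(BJ)/def2-SVP in the gas phase for the acetoxy member, 28.8 kcal/mol, is lower than that for the cyclopentyl member, 34.0 kcal/mol.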